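`C[C:7]1=[C:3](C)[C@H:6](F)[C:4]1=O>>C[C:7](/[C:3](C)=[CH:6]\F)=[C:4]=O`

`C[C:7]1=[C:3](C)[C@@H:6](C(F)(F)F)[C:4]1=O>>C[C:7](/[C:3](C)=[CH:6]\C(F)(F)F)=[C:4]=O`

As drawn, from left to right, either reaction is an electrocyclic ring opening of a cyclobutenone to a vinylketene.

The two structures differ at one position: the substituent on C6 is a fluorine atom in the fluoro member and a trifluoromethyl group in the trifluoromethyl member. Each reactant is a cyclobutenone, a four-membered carbon ring that holds a ketone and a ring double bond. Around the ring, C7 is joined to C3, C3 to C6, C6 to C4, and C4 back to C7. C4 carries the carbonyl oxygen, C7 and C3 share the ring double bond and each bears a methyl group, and C6 bears one hydrogen beside the varied group. In both reactions the ring bond C4-C6 breaks, and no two atoms that were apart become bonded. C4-C7 rises to a double bond, C3-C6 rises to a double bond, and C7-C3 drops to a single bond. The varied group sits directly on C6, an atom of the breaking bond, and remains there in the product. Each product is an open-chain vinylketene: C7 keeps its methyl group and is doubly bonded to C4, which keeps its oxygen, and C3 keeps its methyl group and is doubly bonded to C6.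

One set of geometries, from B3LYP-D3(BJ)/def2-SVP, serves both levels; at 1.0 kcal/mol or less a gap counts as too close to call; electronic energy and the gas phase apply to every barrier here; for either member a barrier is the height above the reactant at its lowest located minimum.

At B3LYP-D3(BJ)/def2-SVP, the fluoro member has a barrier of 36.7 kcal/mol and the trifluoromethyl member one of 28.6 kcal/mol: the trifluoromethyl member has the lower barrier, by 8.1 kcal/mol.

The barriers at ωB97M-V/def2-TZVP are 40.4 kcal/mol for the fluoro member and 30.8 kcal/mol for the trifluoromethyl member; the gap is 9.6 kcal/mol, and the lower barrier is the trifluoromethyl member's.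

With the change of level the fluoro member's barrier moves by +3.7 kcal/mol and the trifluoromethyl member's by +2.2 kcal/mol; the trifluoromethyl member's barrier less the fluoro member's makes a gap of -8.1 kcal/mol before the change and of -9.6 kcal/mol after, a move of 1.5 kcal/mol.

Taking the counted pairs of the class together, 350 pairs of 307 reactions, the median size of a barrier's move is 3.1 kcal/mol, that of a gap's move 0.5 kcal/mol; 0.9 kcal/mol or less is the move of eight gaps in ten; of the 237 pairs whose gap is called at B3LYP-D3(BJ)/def2-SVP, the order at ωB97M-V/def2-TZVP is the same in 192, the reverse in none and too close to call in 45; this pair is among those counted.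

When a further pair of the class is taken up, take the gap at B3LYP-D3(BJ)/def2-SVP as the estimate of the gap at ωB97M-V/def2-TZVP, usually to within 0.9 kcal/mol; against a gap's 0.5 kcal/mol, a barrier's own median move is 3.1 kcal/mol: twice as much or more; the 0.9 kcal/mol comes from the spread of the gaps' moves and says nothing of the error of either level.

With 1.5 kcal/mol, the move of this pair's gap lies beyond the allowance of 0.9 kcal/mol; and the order stands: the lower barrier is the trifluoromethyl member's at B3LYP-D3(BJ)/def2-SVP and at ωB97M-V/def2-TZVP.

How often such an estimate holds was counted on some computed cases of the class; for further cases it may hold less often.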